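Look at the two molecules as drawn. In `O=[C:9]=[CH:2]Cl` the central carbon C9 carries the oxygen, and the end carbon C2 carries a chlorine and a hydrogen. In `CCOC[CH:6]=[O:1]` the carbonyl carbon C6 carries a hydrogen and an ethoxymethyl group, and O1 is its carbonyl oxygen. What has to happen? C2-C6 forms and C9-O1 forms. C2-C9 drops to a single bond, and so does C6-O1. The product `CCOC[C@H]1OC(=O)[C@H]1Cl` has a four-membered ring with the ester group built into it.

What would you forecast from that alone? The forecaster reasoned that the chlorine on C2 should make this ketene more reactive than the parent. The ethoxymethyl group on C6 was thought to matter only mildly. The forecaster assumed that an aldehyde with no Lewis acid beside it should still resist the addition. The forecaster argued that two pi bonds turning into two sigma bonds should release energy, and that the four-membered ring would take part of it back.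

Now you need numbers. What follows is electronic energy at ωB97M-V/def2-TZVP on geometries from B3LYP-D3(BJ)/def2-SVP in the gas phase wherever nothing else is named, with each barrier counted from the separated molecules. How high is the saddle point? The calculation arrives at a barrier in electronic energy above the separated molecules at ωB97M-V/def2-TZVP//B3LYP-D3(BJ)/def2-SVP in the gas phase that comes to 17.7 kcal/mol. The blind forecast of 28.0 kcal/mol for the barrier in electronic energy above the separated molecules at ωB97M-V/def2-TZVP//B3LYP-D3(BJ)/def2-SVP in the gas phase came out 10.3 kcal/mol too high. And the product end of the path? The step closes with a reaction energy of -38.0 kcal/mol in electronic energy between the separate, relaxed molecules of the two sides at ωB97M-V/def2-TZVP//B3LYP-D3(BJ)/def2-SVP in the gas phase. The blind forecast of -23.0 kcal/mol for the reaction energy in electronic energy between the separate, relaxed molecules of the two sides at ωB97M-V/def2-TZVP//B3LYP-D3(BJ)/def2-SVP in the gas phase came out 15.0 kcal/mol too high.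

Keep the same saddle point and change the kind of energy. Zero-point energy is the vibrational energy that a molecule keeps even at absolute zero. Include it and you arrive at a barrier in electronic energy with zero-point energy above the separated molecules at ωB97M-V/def2-TZVP//B3LYP-D3(BJ)/def2-SVP in the gas phase that comes to 19.9 kcal/mol. Enthalpy brings a barrier in enthalpy above the separated molecules at ωB97M-V/def2-TZVP//B3LYP-D3(BJ)/def2-SVP in the gas phase that comes to 18.9 kcal/mol. Harmonic free energy takes you to a barrier in free energy (harmonic, 1 atm) above the separated molecules at ωB97M-V/def2-TZVP//B3LYP-D3(BJ)/def2-SVP in the gas phase that comes to 33.7 kcal/mol. Treat the low modes after Grimme and you have a barrier in free energy (low modes after Grimme, 1 atm) above the separated molecules at ωB97M-V/def2-TZVP//B3LYP-D3(BJ)/def2-SVP in the gas phase that comes to 33.8 kcal/mol.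

What does the standard state do? Your harmonic figure becomes a barrier in free energy (harmonic, 1 M) above the separated molecules at ωB97M-V/def2-TZVP//B3LYP-D3(BJ)/def2-SVP in the gas phase that comes to 31.8 kcal/mol. With the low modes after Grimme, the same change gives a barrier in free energy (low modes after Grimme, 1 M) above the separated molecules at ωB97M-V/def2-TZVP//B3LYP-D3(BJ)/def2-SVP in the gas phase that comes to 31.9 kcal/mol.

You can also move the zero of the count. Where else can it stand? The calculation has a barrier in electronic energy above the complex of the two partners at ωB97M-V/def2-TZVP//B3LYP-D3(BJ)/def2-SVP in the gas phase that comes to 21.6 kcal/mol. The harmonic free energy from that same complex shows a barrier in free energy (harmonic, 1 M) above the complex of the two partners at ωB97M-V/def2-TZVP//B3LYP-D3(BJ)/def2-SVP in the gas phase that comes to 25.3 kcal/mol.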